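`[H]/N=[CH:2]/[C:5](N)=[N:3]/[H]`

I start with the bonds. N3-H2 forms. C2-H2 breaks. That is one hydrogen, H2, leaving carbon C2 and landing on nitrogen N3. I write the step out to keep the labels straight: `[H]/N=[CH:2]/[C:5](N)=[N:3]/[H]>>N=[C:2]=[C:5](N)[NH2:3]`.

Now the skeleton. In `[H]/N=[CH:2]/[C:5](N)=[N:3]/[H]` C2 carries H2 and is double-bonded to its own imine nitrogen. C2 is joined to C5. C5 carries an amino group and is double-bonded to N3. So H2 travels from C2 across C5 to N3, the atom two positions along. In `N=[C:2]=[C:5](N)[NH2:3]` N3 holds two hydrogens and C5-N3 drops to a single bond. C2 now has a double bond on each side, one to its nitrogen and one to C5. C5 ends with two amino groups.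

That is the whole change as drawn. What I cannot read off the drawing is the cost. How high is the saddle point above the starting minimum? Where does the product minimum lie? And how far does the answer differ from one level to another?

I fix the convention before any energy: energies are given in electronic energy at B3LYP-D3(BJ)/def2-SVP in the gas phase, unless something else is named, and a barrier is counted from the minimum at the reactant end of the path. The saddle point and both minima were optimised there, and every other level is a single point on those structures.

The geometry's own level comes up with a barrier of 56.0 kcal/mol in electronic energy above the minimum at the reactant end of the path at B3LYP-D3(BJ)/def2-SVP in the gas phase. For the product end I note a reaction energy of 43.4 kcal/mol in electronic energy between the minima at the two ends of the path at B3LYP-D3(BJ)/def2-SVP in the gas phase.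

Next I take away the dispersion term and keep all else. That leaves a barrier of 55.9 kcal/mol in electronic energy above the minimum at the reactant end of the path at B3LYP/def2-SVP//B3LYP-D3(BJ)/def2-SVP in the gas phase. For the term itself, at B3LYP-D3(BJ)/def2-SVP, in electronic energy, the D3(BJ) dispersion term moves the barrier, counted from the minimum at the reactant end of the path, by 0.1 kcal/mol, which counts as about the same. The product end here shows a reaction energy of 43.3 kcal/mol in electronic energy between the minima at the two ends of the path at B3LYP/def2-SVP//B3LYP-D3(BJ)/def2-SVP in the gas phase.

Now the second name in my list. The single points yield a barrier of 58.4 kcal/mol in electronic energy above the minimum at the reactant end of the path at M06-2X/def2-TZVP//B3LYP-D3(BJ)/def2-SVP in the gas phase. As for the shift, going from B3LYP-D3(BJ)/def2-SVP to M06-2X/def2-TZVP//B3LYP-D3(BJ)/def2-SVP, in electronic energy in the gas phase, raises the barrier, counted from the minimum at the reactant end of the path, by 2.3 kcal/mol. The two minima are separated by a reaction energy of 43.1 kcal/mol in electronic energy between the minima at the two ends of the path at M06-2X/def2-TZVP//B3LYP-D3(BJ)/def2-SVP in the gas phase.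

One name remains. For the climb I get a barrier of 57.5 kcal/mol in electronic energy above the minimum at the reactant end of the path at ωB97M-V/def2-TZVP//B3LYP-D3(BJ)/def2-SVP in the gas phase. The product end has a reaction energy of 41.7 kcal/mol in electronic energy between the minima at the two ends of the path at ωB97M-V/def2-TZVP//B3LYP-D3(BJ)/def2-SVP in the gas phase. Against the geometry's own level, going from B3LYP-D3(BJ)/def2-SVP to ωB97M-V/def2-TZVP//B3LYP-D3(BJ)/def2-SVP, in electronic energy in the gas phase, raises the barrier, counted from the minimum at the reactant end of the path, by 1.4 kcal/mol.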